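A: Here is the step: `C1[C@H]2C(C(=O)O)=C(C(=O)O)[C@H]([C@H]3[CH:7][C@H]32)C=1.O=C(OC)[CH:6]=[CH2:3]>>C(C1=C(C(=O)O)[C@H]2C=C[C@@H]1[C@@H]1[C@@H:7]([CH2:3][CH:6]C(=O)OC)[C@H]21)(=O)O`. C7-C3 forms, and as drawn no bond breaks. C3-C6 turns into a single bond.

B: What sits on those atoms?

A: C7 is the radical carbon of the substrate; it carries one hydrogen and belongs to a three-membered ring. C3 is the methylene terminus of the methyl acrylate, and C6 bears the ester group. In the product the radical carbon is C6, next to that ester group. The two carboxylic acid groups stand on a double bond elsewhere in the ring system.

B: What kind of step is this, then?

A: The drawing shows an addition of a carbon radical to an alkene with an acceptor group.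

B: At the saddle point, how far apart are C7 and C3, and how long is C3-C6?

A: The computed structure shows a C7-C3 distance of 2.40 Å at the transition state, with a C3-C6 length of 1.34 Å at the saddle.

B: And what stands on either side of that picture?

A: The calculation places C3-C6 at 1.32 Å in the path's first minimum beside C3-C6 measuring 1.48 Å at the path's end and C7-C3 at 1.53 Å at the path's end.

B: Now the energies. What are they counted from?

A: For this step, the measure is gas-phase free energy (298 K and 1 atm, low modes after Grimme), from the complex of the two partners. The neural network potential OrbMol v2 yielded coordinates and energies.

B: How high is the climb?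

A: The step needs a barrier of 5.8 kcal/mol. The barrier counts from a single arrangement and conformer of the partners, and a lower one may exist.

B: And where does it finish?

A: The balance of the step is a -28.8 kcal/mol reaction energy from start to end of the path. The potential approximates ωB97M-V in def2-TZVPD.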